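`C[S:1]C.C1CCC([CH2:2][Br:8])C1`

Two methyl groups sit on S1 in `CSC`, and C2 of `C1CCC([CH2:2][Br:8])C1` is a methylene carbon that carries Br8 and a cyclopentyl group. The reaction as drawn is `C[S:1]C.C1CCC([CH2:2][Br:8])C1>>C[S+:1](C)[CH2:2]C1CCCC1.[Br-:8]`. The step drawn here, read from left to right, is a bimolecular alkylation of a sulfide by an alkyl halide to a sulfonium salt. S1-C2 forms and C2-Br8 breaks. S1 has no bond to C2 on the left-hand side, and Br8 has no bond to carbon on the right. Neither methyl group on S1 is touched, and the cyclopentyl group on C2 stays as drawn on both sides. Both partners are neutral as drawn, while the right-hand side shows a formal positive charge on S1, now bonded to three carbons, and a bromide anion.

From these structures the forecaster reasoned that the two bond changes would be coupled in a single event with one transition state, so the path should run in one stage. The forecaster argued that creating charge from neutral partners should make the transition state late. The forecaster reasoned that the sulfur would have to bond strongly to C2 to stabilise the positive charge developing on S1, and that bromide would have to be well on its way out. The forecaster expected the stretching of C2-Br8 to run ahead of S1-C2, because bromide should be a good leaving group held by a weak, easily polarised bond. The forecaster judged the height of the barrier from the pairing of a neutral sulfide with a primary bromide branched at the next carbon.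

In the calculation, the level is B3LYP-D3(BJ)/ma-def2-SVP (with p functions on hydrogen) in a conductor-like polarizable continuum model of acetonitrile and the energies are given in electronic energy, unless something else is named; a barrier is counted from the complex of the two partners; the geometries were optimised in that medium too. By bond order is meant the Wiberg bond order in the IAO basis. Across S1-C2 and C2-Br8, at 3% of the stretch of the path in which the bonds change the electronic energy at B3LYP-D3(BJ)/ma-def2-SVP (with p functions on hydrogen) in a conductor-like polarizable continuum model of acetonitrile is 9.5 kcal/mol above the complex of the two partners, with S1-C2 at 3.02 Å (bond order 0.05), C2-Br8 at 2.15 Å (0.86). Where does the transition state lie? The transition state lies at 43% of the stretch of the path in which the bonds change. The blind forecast that the transition state would be late does not hold: judged by how far the bond changes have come at the transition state, 41% on average (under 40% early, over 60% late), the transition state is central; the per cent of the stretch says where it lies on the way, which is another measure. The atoms to look at there are S1, C2 and Br8. At 43% of the stretch of the path in which the bonds change the electronic energy at B3LYP-D3(BJ)/ma-def2-SVP (with p functions on hydrogen) in a conductor-like polarizable continuum model of acetonitrile is 16.0 kcal/mol above the complex of the two partners, with S1-C2 at 2.61 Å (bond order 0.31), C2-Br8 at 2.53 Å (0.47). The point at 43% of that stretch is not the path's end: its energy stands 25.4 kcal/mol above the minimum at the product end of the path. The calculation gives a -9.4 kcal/mol reaction energy in electronic energy between the minima at the two ends of the path at B3LYP-D3(BJ)/ma-def2-SVP (with p functions on hydrogen) in a conductor-like polarizable continuum model of acetonitrile.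

How high is the barrier? The computed climb is a barrier of 21.8 kcal/mol in electronic energy above the complex of the two partners at ωB97M-V/def2-TZVP//B3LYP-D3(BJ)/ma-def2-SVP (with p functions on hydrogen) in a conductor-like polarizable continuum model of acetonitrile. Along the path itself the computed value is a barrier of 16.0 kcal/mol in electronic energy above the complex of the two partners at B3LYP-D3(BJ)/ma-def2-SVP (with p functions on hydrogen) in a conductor-like polarizable continuum model of acetonitrile. The blind forecast of 21.0 kcal/mol for the barrier in electronic energy above the complex of the two partners at B3LYP-D3(BJ)/ma-def2-SVP (with p functions on hydrogen) in a conductor-like polarizable continuum model of acetonitrile came out 5.0 kcal/mol too high. On the sequence of the two bonds, the blind forecast that C2-Br8 would change before S1-C2 along the path has the numbers leaning in its favour: they put C2-Br8 ahead, though not by enough on every measure for a firm call. The forecast that the path would run in one stage holds: along the path the bonds change in one stage.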